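The bonds to make in `[N-:6]=[N+:9]=[O:2].C[Si](C)(C)[C:1]#[CH:7]>>C[Si](C)(C)[c:1]1[o:2][n:9][n:6][cH:7]1` are O2-C1 and N6-C7. The step drawn here, read from left to right, is a 1,3-dipolar cycloaddition of nitrous oxide to an alkyne. Nitrous oxide, `[N-:6]=[N+:9]=[O:2]`, is a three-atom chain with N9 in the middle carrying the formal positive charge, N6 at one end carrying the formal negative charge, and O2 at the other end, double-bonded to N9. The alkyne, `[CH:7]#[C:1][Si](C)(C)C`, has a trimethylsilyl group on C1 and a hydrogen on C7, with a triple bond between those two carbons. No bond on the drawing has to break outright. The product, `C[Si](C)(C)[c:1]1[cH:7][n:6][n:9][o:2]1`, has a new five-membered ring and carries no formal charges: C1 now bears O2 beside its trimethylsilyl group, and C7 bears N6 beside its hydrogen. Barriers from the separated molecules, in electronic energy, in the gas phase, on geometries optimised at B3LYP-D3(BJ)/def2-SVP. 25.2 kcal/mol at B3LYP/def2-SVP, 20.6 kcal/mol at B3LYP-D3(BJ)/def2-SVP: this step's barrier moves by -4.6 kcal/mol between the two. Over 119 steps of the class, computed alike, that change has a median of -4.4 kcal/mol; its middle eight tenths run from -5.2 kcal/mol to -3.9 kcal/mol: this step lies inside that span. On a next step computed alike the B3LYP/def2-SVP barrier and the class's median together estimate the barrier that B3LYP-D3(BJ)/def2-SVP would give, allowance 0.8 kcal/mol: in eight of ten cases or more a counted step stayed within the allowance. The bare distance between this step's two barriers is 4.6 kcal/mol; the sum with the median is 20.8 kcal/mol, 0.2 kcal/mol the distance left: within the allowance. This step belongs to the 119 steps counted.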